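I start with the drawing: `C[C:3](C(O)[CH2:9]C)=[O:1]>>C[C:3]1([OH:1])C(O)[CH:9]1C`. C3 is a carbonyl carbon. It carries O1, a methyl group and a carbon with a hydroxyl group. That hydroxyl-bearing carbon is the link to C9. C9 carries a methyl group, H9 and one more hydrogen. So C9 and C3 are not bonded on the left, and one carbon stands between them. Joining them closes a ring of three carbons, and the right side shows that ring. Both methyl groups stay where they are. The hydroxyl group on the link carbon stays too. C3 ends up with a second hydroxyl group, made of O1 and the former H9. No charges are drawn on either side. Nothing enters and nothing leaves.

Now I list the changes. C9-C3 forms. O1-H9 forms. C9-H9 breaks. C3-O1 drops to a single bond. The reacting atoms C3, O1, H9 and C9 form a ring of four atoms at the transition state.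

What would one expect from this? Handing H9 from a saturated carbon to an oxygen across C3 should be very costly. The hydrogen would travel through a bent arrangement with poor overlap. The forecaster thought the methyl and hydroxyl groups would do little to stabilise charge separation or radical character at C9 and C3. The forecaster expected the barrier to be among the highest for a concerted neutral rearrangement. The forecaster reasoned that the product would lie uphill of the reactant. It judged that a three-membered ring and an alcohol would be a poor replacement for a strong carbonyl and an open chain. The forecaster expected a late transition state, with the ring nearly formed and the hydrogen largely on oxygen. The hydrogen was thought to move ahead of the ring closure. C9-H9 should stretch and O1-H9 should begin forming before C9-C3 collapses to a bond. The forecaster mistakenly thought that would leave enol-like character at C3 and O1, but H9 comes from the β carbon, so C3 gains no double bond to carbon. The forecaster pictured two distinguishable stages sharing one saddle.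

That is all the structures offer. I want numbers now, and I fix the terms for them. Unless something else is named, an energy here is an electronic energy at B3LYP-D3(BJ)/def2-SVP in the gas phase, and a barrier is counted from the minimum at the reactant end of the path. For the bonds, the bond orders are of Wiberg's kind, in the IAO basis and the charges are IAO charges.

Three distances carry this step: C9-C3, O1-H9 and C9-H9. I stop at the near end of the stretch and read where the atoms stand. 2% into the stretch of the path in which the bonds change, the electronic energy at B3LYP-D3(BJ)/def2-SVP in the gas phase stands at 25.4 kcal/mol above the minimum at the reactant end of the path; C9-C3 is 2.06 Å long (bond order 0.10), O1-H9 is 2.31 Å long (0.01), C9-H9 is 1.11 Å long (0.90).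

Next I look for the top. Where does the saddle point lie? The transition state comes at 71% of the stretch of the path in which the bonds change.

I note its height. The climb comes out as a 91.3 kcal/mol barrier in electronic energy above the minimum at the reactant end of the path at B3LYP-D3(BJ)/def2-SVP in the gas phase. Alongside it stands an 89.8 kcal/mol barrier in electronic energy above the minimum at the reactant end of the path at ωB97M-V/def2-TZVP//B3LYP-D3(BJ)/def2-SVP in the gas phase. The blind forecast of 72.0 kcal/mol for the barrier in electronic energy above the minimum at the reactant end of the path at B3LYP-D3(BJ)/def2-SVP in the gas phase was 19.3 kcal/mol too low.

And its place on the path? The blind forecast that the transition state would be late does not hold: judged by how far the bond changes have come, the transition state is central.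

How do the bonds stand against each other at that saddle point? At the transition state, C9-C3 is less advanced than C9-H9. At the transition state, C9-H9 is further along than O1-H9.

I take each bond's midpoint along the stretch. C9-H9 is half changed at 61% of the stretch of the path in which the bonds change. C9-C3 is half changed at 69% of that stretch. O1-H9 is half changed at 78% of that stretch.

Now the sequence. The blind forecast that O1-H9 would change before C9-C3 along the path has the numbers leaning against it: they put C9-C3 ahead, though not by enough on every measure for a firm call.

One thing remains on the form of the path. The forecast that the path would run in two stages does not hold: the path runs in one stage.

I step just past the saddle point and read the same three bonds again. 73% into the stretch of the path in which the bonds change, the electronic energy at B3LYP-D3(BJ)/def2-SVP in the gas phase stands at 90.9 kcal/mol above the minimum at the reactant end of the path; C9-C3 is 1.74 Å long (bond order 0.55), O1-H9 is 1.31 Å long (0.31), C9-H9 is 1.52 Å long (0.21). The point at 73% of that stretch is not the path's end: its energy stands 65.5 kcal/mol above the minimum at the product end of the path. The calculation gives a reaction energy of 25.4 kcal/mol in electronic energy between the minima at the two ends of the path at B3LYP-D3(BJ)/def2-SVP in the gas phase.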